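Look at what sits on and next to the reacting atoms in `Fc1ccc(C[S:8][O:6][CH2:3][C:4]#[CH:5])cc1>>Fc1ccc(C[S@:8]([CH:5]=[C:4]=[CH2:3])=[O:6])cc1`. On the left, S8 is a sulfur with two neighbours: O6 and the methylene carbon of a para-fluorobenzyl group. O6 links S8 to C3, a methylene carbon, and C3 carries C4, the inner carbon of a carbon-carbon triple bond. The far end of that triple bond, C5, bears a single hydrogen. C3 has its two hydrogens and no other group, so the reacting atoms S8, O6, C3, C4 and C5 make up an open, unbranched chain in the reactant, with the benzyl group on its sulfur end and a terminal alkyne on its other end. No formal charge is drawn on either side. As drawn, from left to right, this step is a [2,3]-sigmatropic rearrangement of a propargylic sulfenate to an allenyl sulfoxide.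

Two bonds are made or broken. C5-S8 forms, joining the two ends of the chain, and C3-O6 breaks. The three bonds lying between them change order as drawn: C4-C3 rises to a double bond, O6-S8 rises to a double bond, and C5-C4 drops from a triple to a double bond. At the saddle point the five reacting atoms form a ring of five atoms. The para-fluorobenzyl group appears on no list of changing bonds and stays on sulfur throughout.

What is new in the product, `[CH2:3]=[C:4]=[CH:5][S@:8](=[O:6])Cc1ccc(F)cc1`, lies at both ends of the old chain. S8 now has three neighbours, the benzylic carbon, O6 and C5, and is drawn with a defined configuration. O6 is bound to S8 alone, as a sulfoxide oxygen. C5, C4 and C3 form an allene, with its methylene end at C3 and its hydrogen-bearing carbon C5 on sulfur.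

In this class one molecule passes through the saddle point; level, geometries and harmonic frequencies: B3LYP-D3(BJ)/def2-SVP, gas phase; both barriers count from the reactant at its lowest located minimum. Zero-point energy is what a molecule's vibrations keep at absolute zero; a barrier takes in its change from starting point to saddle point. 21.2 kcal/mol in electronic energy, 19.7 kcal/mol with zero-point energy: a correction of -1.5 kcal/mol. In the 66 reactions counted for this class the median correction is -1.5 kcal/mol, four in five from -1.8 kcal/mol to -1.3 kcal/mol. Taking 1.5 kcal/mol off the electronic barrier of each of these reactions gave the one with zero-point energy to within 0.3 kcal/mol in at least four cases in five: the margin to keep. For this reaction the median correction gives 19.7 kcal/mol, the computed barrier 19.7 kcal/mol: a gap of 0.0 kcal/mol, inside the margin.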